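Student: How does the barrier of this ring closure respond when the chain on the alkyne is changed from the methoxymethyl member to the trifluoromethoxy member?

Tutor: Start with what the drawing shows. For the methoxymethyl member the reaction is `C/[N+:5]([CH2-:1])=[CH:7]/[C:10](C)=O.COCC[C:6]#[CH:8]>>COCC[C:6]1=[CH:8][C@H:7]([C:10](C)=O)[N:5](C)[CH2:1]1`. On the first reactant, C1 is a methylene end on N5, and C7 carries the acetyl group through C10. On the alkyne, C8 bears a hydrogen and C6 bears the chain. In this member that chain is two methylene carbons and then a methyl ether. The other member uses the alkyne `FC(F)(F)OC[C:6]#[CH:8]`, where C6 bears one methylene, then an oxygen, then the trifluoromethyl group. Two bonds form, C7-C8 and C1-C6. The drawn product holds a five-membered ring. C6 gains a bond in the step, and the difference between the chains lies beyond the methylene next to it.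

Before any numbers, take a blind forecast from these structures. The forecaster reasoned that an oxygen two saturated carbons from the triple bond would pull weakly. It reasoned that the trifluoromethoxy group would pull through its single methylene and make C6 and C8 more electrophilic. The forecaster expected this electronic effect to give the trifluoromethoxy member the lower barrier. It reasoned that the one saturated carbon would insulate the group and limit the gap.

Unless something else is named, barriers are counted from the separated molecules and given in electronic energy, in the gas phase, at ωB97M-V/def2-TZVP//B3LYP-D3(BJ)/def2-SVP. On the direction of the change, the blind forecast that the trifluoromethoxy member would have the lower barrier holds: the barrier in electronic energy above the separated molecules at ωB97M-V/def2-TZVP//B3LYP-D3(BJ)/def2-SVP in the gas phase for the methoxymethyl member, 8.5 kcal/mol, is higher than that for the trifluoromethoxy member, 2.6 kcal/mol. In the calculation, the barrier in electronic energy above the separated molecules at ωB97M-V/def2-TZVP//B3LYP-D3(BJ)/def2-SVP in the gas phase of the trifluoromethoxy member lies 5.9 kcal/mol below that of the methoxymethyl member. The blind forecast of 1.5 kcal/mol for the gap by which the trifluoromethoxy member would lie below the other, both barriers taken in electronic energy above the separated molecules at ωB97M-V/def2-TZVP//B3LYP-D3(BJ)/def2-SVP in the gas phase, came out 4.4 kcal/mol too small.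

By bond order is meant the Wiberg bond order in the IAO basis, at B3LYP-D3(BJ)/def2-SVP. Now look at each transition state. The changed chain stands on C6. The bond to ask about next is C1-C6. In the optimised structures, C1-C6 at the transition state of the methoxymethyl member, 2.26 Å, is shorter than that bond at the transition state of the trifluoromethoxy member, 2.36 Å. At the other new bond, C7-C8 at the transition state of the trifluoromethoxy member, 2.46 Å, is shorter than that bond at the transition state of the methoxymethyl member, 2.50 Å. Within the methoxymethyl member, C1-C6 at the transition state of the methoxymethyl member, 2.26 Å, is shorter than C7-C8, 2.50 Å. Within the trifluoromethoxy member, C1-C6 at the transition state of the trifluoromethoxy member, 2.36 Å, is shorter than C7-C8, 2.46 Å. Now take the progress of the bonds: C1-C6 and C7-C8 are about equally far along at the transition state of the trifluoromethoxy member. Across the pair, the two members are about the same in the share of its change in bond order that C7-C8 has made and the share of its change in bond order that C1-C6 has made, all at the transition state. On the position along the path, the transition state is early in both members.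

Where the step ends, the reaction energy in electronic energy between the separate, relaxed molecules of the two sides at ωB97M-V/def2-TZVP//B3LYP-D3(BJ)/def2-SVP in the gas phase for the methoxymethyl member, -69.7 kcal/mol, is higher than that for the trifluoromethoxy member, -74.7 kcal/mol. One more pair of barriers belongs here: the barrier in electronic energy above the separated molecules at B3LYP-D3(BJ)/def2-SVP in the gas phase for the trifluoromethoxy member, -1.4 kcal/mol, is lower than that for the methoxymethyl member, 4.1 kcal/mol.

Does the C1-C6 distance at the transition state go along with the barrier here?

In this pair the lower barrier in electronic energy above the separated molecules at ωB97M-V/def2-TZVP//B3LYP-D3(BJ)/def2-SVP in the gas phase goes with the longer C1-C6 distance at the transition state.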